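Which bonds have to be made and broken in `C[SiH:9](C)[O:3]/[CH:4]=[CH:8]\[CH:5]=[N:7]\c1ccncc1>>C[SiH:9](C)[N:7](c1ccncc1)/[CH:5]=[CH:8]\[CH:4]=[O:3]`, and what stands on each side of the arrow?

The bond to make is N7-Si9, and the bond to break is O3-Si9. As drawn, from left to right, this step is a 1,5-shift of a silyl group from oxygen to nitrogen.

The left-hand molecule, `C[SiH:9](C)[O:3]/[CH:4]=[CH:8]\[CH:5]=[N:7]\c1ccncc1`, is an open chain of five atoms, O3, C4, C8, C5 and N7, with a silyl ether of an enol at one end and an imine at the other. C8-C4 and N7-C5 are the two double bonds of that chain as drawn. Si9 carries two methyl groups and one hydrogen beside O3. N7 carries a pyridine ring, bonded through the ring carbon opposite the ring nitrogen.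

The right-hand molecule, `C[SiH:9](C)[N:7](/[CH:5]=[CH:8]\[CH:4]=[O:3])c1ccncc1`, has an aldehyde at one end, with O3 as its carbonyl oxygen, and a silyl amine at the other, where the new N7-Si9 bond stands. C4-O3 rises to a double bond and C5-C8 rises to a double bond. C8-C4 drops to a single bond and N7-C5 drops to a single bond. The double bond at C5-C8 is drawn cis, with C4 and N7 on the same side.

The geometries, the harmonic frequencies and the energies all come from one level, B3LYP-D3(BJ)/def2-SVP in the gas phase; for both reaction energies the reactant side's energy is taken off the product side's: a difference between the reactant and the product, each at its lowest located minimum; the class is one in which one molecule becomes another; each species counts as an ideal gas at 1 atm, 298.15 K. The correction of this step is +1.5 kcal/mol: its reaction energy is 2.7 kcal/mol in electronic energy and 4.2 kcal/mol in free energy. By itself the entropy term is +1.2 kcal/mol: no molecule is gained or lost, so little free motion is traded for vibration or back; the remaining +0.3 kcal/mol of the correction comes from zero-point energy and thermal enthalpy. Over all 14,077 computed steps in which one molecule becomes another, whatever their class, none larger than 26 non-hydrogen atoms, the correction has a median of 0.0 kcal/mol, and four in five lie between -1.7 kcal/mol and +2.8 kcal/mol; so a step of no known class is estimated by its electronic reaction energy unchanged, with 2.8 kcal/mol as the margin. Set apart as this class, 66 counted steps show a median correction of +1.4 kcal/mol, with +0.3 kcal/mol to +2.5 kcal/mol for four in five; this step lies inside that range. For a further step of the class: add 1.4 kcal/mol to its electronic reaction energy to obtain the one in free energy; margin 1.1 kcal/mol, that range's farthest reach from its median; the margins told here describe the correction's spread, not the reaction energy's accuracy. On this step the coarser rule adds nothing: 2.7 kcal/mol against 4.2 kcal/mol computed, 1.5 kcal/mol apart, inside the coarser rule's margin of 2.8 kcal/mol. With the class known, 2.7 kcal/mol plus 1.4 kcal/mol comes to 4.1 kcal/mol, which leaves 0.1 kcal/mol to the computed 4.2 kcal/mol, inside the class's margin of 1.1 kcal/mol; here the class's rule comes nearer.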